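Take the step as drawn, `CC(=O)[C:5]#[N+:4][S-:6].C[C:2](c1c(F)c(F)c(F)c(F)c1F)=[O:8]>>CC(=O)[C:5]1=[N:4][S:6][C@:2](C)(c2c(F)c(F)c(F)c(F)c2F)[O:8]1`, and ask which groups sit on the reacting atoms.

The step drawn here, read from left to right, is a 1,3-dipolar cycloaddition of a nitrile sulfide to a carbonyl group.

What do you find on the nitrile sulfide, `CC(=O)[C:5]#[N+:4][S-:6]`? An acetyl group sits on C5, and C5 is joined to N4 by a triple bond. N4 carries a formal plus charge and is bonded to S6, which carries a formal minus charge and ends the chain. And on the other partner, `C[C:2](=[O:8])c1c(F)c(F)c(F)c(F)c1F`? The carbonyl carbon C2 holds a methyl group and a pentafluorophenyl ring, and its double bond runs to O8. Both ortho positions of that aryl ring bear fluorine, as do the other three ring carbons that have no link to C2.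

Now look at the right-hand side, `CC(=O)[C:5]1=[N:4][S:6][C@:2](C)(c2c(F)c(F)c(F)c(F)c2F)[O:8]1`, one molecule made from the two on the left. It contains a new five-membered ring of two carbons, one nitrogen, one sulfur and one oxygen. Which bonds are new? C5-O8 forms, joining the carbon end of the dipole to the carbonyl oxygen, and S6-C2 forms, joining its sulfur end to the carbonyl carbon. Does any pair of bonded atoms come apart entirely? No, what is gone is part of two multiple bonds. O8-C2 drops to a single bond, and C5-N4, drawn triple on the left, is drawn double on the right. On the product side N4 and S6 carry no formal charge. What surrounds C2 now? Four different partners: the methyl group, the aryl ring, O8 and S6, and the product is drawn with one defined configuration at that centre.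

Electronic energies in the gas phase are used throughout; one set of geometries, optimised at B3LYP-D3(BJ)/def2-SVP, serves both levels; a reaction energy is the difference between the separate, relaxed molecules of the two sides.

For this step the calculation gives a reaction energy of -31.1 kcal/mol at B3LYP-D3(BJ)/def2-SVP and of -39.7 kcal/mol at ωB97M-V/def2-TZVP: a shift of -8.6 kcal/mol.

Among the 67 steps counted for this class, the same change of level shifts the reaction energy by -8.3 kcal/mol in the median, by -10.0 kcal/mol to -6.8 kcal/mol in eight of ten; among those counted, this step lies inside that span.

On a further step of the class, the reaction energy at ωB97M-V/def2-TZVP is estimated as the one at B3LYP-D3(BJ)/def2-SVP less 8.3 kcal/mol, with a margin of 1.7 kcal/mol, as far as that span reaches from the median; the margin is on the shift between the two levels alone, not on how accurate either level is.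

Applied to this step, the rule turns -31.1 kcal/mol into -39.4 kcal/mol (less 8.3 kcal/mol); the calculation at ωB97M-V/def2-TZVP has -39.7 kcal/mol, a gap of 0.3 kcal/mol, inside the margin; without the median shift the two values lie 8.6 kcal/mol apart.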